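Read from `N#C[C:8]1=[CH:11][C@H:6]2[CH:1]=[CH:4][C@:3]1(c1ccccc1)[CH2:7][CH2:9]2>>N#C[c:8]1[c:3](-c2ccccc2)[cH:4][cH:1][cH:6][cH:11]1.[CH2:9]=[CH2:7]`, the bonds to be broken are C3-C7 and C6-C9, and every bond to be made joins atoms that are already neighbours. As drawn, from left to right, this step is a retro-Diels-Alder loss of an alkene from a bicyclooctadiene to an arene. The reactant `N#C[C:8]1=[CH:11][C@H:6]2[CH:1]=[CH:4][C@:3]1(c1ccccc1)[CH2:7][CH2:9]2` is a bicyclic diene with C3 and C6 as its bridgeheads. Three bridges run between them: C4 and C1, joined by a double bond; C8 and C11, likewise joined by a double bond; and C7 and C9, two methylene carbons joined by a single bond. C3 carries a phenyl group besides its three ring bonds, and C6 carries one hydrogen. The cyano group stands on C8, the bridge atom bonded to C3, while C11, C4 and C1 each carry a hydrogen. Breaking C3-C7 and C6-C9 releases the two-carbon bridge as ethene, `[CH2:9]=[CH2:7]`. In that molecule C9-C7 rises to a double bond. The remaining six carbons make up the benzene ring of `N#C[c:8]1[cH:11][cH:6][cH:1][cH:4][c:3]1-c1ccccc1`, where C3 and C8 are neighbours bearing the phenyl and the cyano group. In that ring C3-C4, C3-C8, C1-C6 and C6-C11 gain double-bond character, and C4-C1 and C11-C8, drawn double in the reactant, become ring bonds of the arene. Every barrier here is an electronic energy at B3LYP-D3(BJ)/def2-SVP; the geometries are those optimised in the gas phase, and a solvent model enters by single-point energies on them; a barrier is counted from the reactant at its lowest located minimum. From the gas phase to a conductor-like polarizable continuum model of toluene this step's barrier goes from 27.7 kcal/mol to 27.5 kcal/mol, a shift of -0.2 kcal/mol with the change of medium. In the class as counted, 158 steps, the shifts centre on a median of -0.4 kcal/mol, with eight of ten inside -0.6 kcal/mol to -0.1 kcal/mol; this step is one of the counted; it lies within that span. When a further step of the class is taken up, take 0.4 kcal/mol off its barrier in the gas phase to estimate the one in the conductor-like model of toluene; the margin on that is 0.3 kcal/mol, the farthest that the span runs from its median; what the margin covers is the shift's spread among the counted steps, not a model's error; the margin of this class is larger than half of its median shift (0.3 kcal/mol against 0.4 kcal/mol): in eight of ten counted steps the barrier shifts the same way, by -0.6 kcal/mol at one end and -0.1 kcal/mol at the other. This step's barrier by the rule is 27.7 kcal/mol less 0.4 kcal/mol, which is 27.3 kcal/mol; the calculation in the conductor-like model of toluene gives 27.5 kcal/mol; the two lie 0.2 kcal/mol apart, inside the margin; with nothing taken off the gap would be the same, 0.2 kcal/mol.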